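Notes to self, straight from the drawing, on what sits at the reacting atoms: `C[C:4]#[N+:2][CH-:9]/[CH:3]=[C:6](/c1cccc(C#N)c1)[CH3:8]>>C/[CH:4]=[N:2]/[CH:9]=[CH:3]\[C:6](c1cccc(C#N)c1)=[CH2:8]`.

The step drawn here, read from left to right, is a [1,6] shift of hydrogen from a methyl group, cis to the dipole on the far carbon of the vinyl group, to the nitrile carbon of a C-vinyl nitrile ylide, giving a 2-azatriene.

C4, the carbon that takes up the hydrogen, carries a methyl group, holds no hydrogen in the reactant and is triple-bonded to N2, which bears the formal positive charge. N2 is singly bonded to C9, a carbon with one hydrogen and the formal negative charge. C9 is joined to C3, which has one hydrogen and a double bond to C6. C6 carries a benzene ring with a cyano group meta to the point of attachment, and it also carries C8, the methyl carbon that holds H8. Counting along the chain from C8 through C6, C3, C9 and N2 to C4 gives six atoms, with C8 and C4 at its two ends.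

In the product, H8 has passed from C8 to C4: H8-C8 breaks and H8-C4 forms. C8 is a methylene end, and C8-C6 rises to a double bond. C6-C3 drops to a single bond, and C3-C9 rises to a double bond. The carbon-nitrogen triple bond at C4 is drawn as a double bond in the product, where neither N2 nor C9 carries a formal charge.

Nothing was optimised in a solvent model: the gas-phase geometries are kept, and the energy in such a model is computed on them as they are; a barrier is counted from the reactant at its lowest located minimum; barriers are told in electronic energy, at B3LYP-D3(BJ)/def2-SVP. For this step the calculation gives a barrier of 12.7 kcal/mol in the gas phase and of 13.9 kcal/mol in a conductor-like polarizable continuum model of acetonitrile; that makes a shift of +1.2 kcal/mol. With 166 steps of this class counted, the shifts centre on a median of +1.2 kcal/mol, with eight of ten inside +0.8 kcal/mol to +1.5 kcal/mol; this step is one of the counted; it lies within that span. With a further step of the class in view, the estimate of the barrier in the conductor-like model of acetonitrile is the value in the gas phase plus 1.2 kcal/mol; the margin that goes with the estimate is 0.4 kcal/mol (so far does the span reach from its median); the margin is on the shift alone, not on how true the continuum model is. For the step at hand, 12.7 kcal/mol plus 1.2 kcal/mol gives 13.9 kcal/mol, the very value computed in the conductor-like model of acetonitrile, to the tenth; had nothing been added, 1.2 kcal/mol would lie between the two.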